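`Cc1cc(C(F)F)c[c:6]([N:2]=[N+:7]=[N-:5])[n:8]1`

Look first at what sits around the reacting atoms. In every member the pyridine ring carries a methyl group on the carbon next to the ring nitrogen N8, and an azide group on C6, the carbon on the other side of N8. The azide chain runs from N2 on C6 through N7 to the terminal N5. The difluoromethyl member shows the reaction as drawn: `Cc1cc(C(F)F)c[c:6]([N:2]=[N+:7]=[N-:5])[n:8]1>>Cc1cc(C(F)F)c[c:6]2[n:2][n:7][n:5][n:8]12`. One new bond forms, N8-N5, so the azide chain closes back onto the ring nitrogen. The product has a five-membered ring fused to the original six-membered ring.

What varies is one group, on the carbon para to N8 and meta to C6. Three members hold it through a saturated carbon: difluoromethyl, cyclobutyl and ethyl. Two hold it through oxygen: acetoxy, drawn `CC(=O)Oc1cc(C)nc(N=[N+]=[N-])c1`, and methoxy, drawn `COc1cc(C)nc(N=[N+]=[N-])c1`. The formyl member, `Cc1cc(C=O)cc(N=[N+]=[N-])n1`, has a carbon-oxygen double bond attached at that position. Five carry a second six-membered ring joined by a single bond: 4-nitrophenyl, 3-methoxyphenyl, 4-cyanophenyl, 3-nitrophenyl and pentafluorophenyl.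

From these drawings alone, what order of barriers would a chemist guess? The forecaster pictured the lone pair of N8 attacking N5, and it reasoned that the barrier would depend on how available that pair was. Donors para to N8 should lower the barrier, and withdrawing groups should raise it. The forecaster expected that the methoxy member would be lowest, and that the ethyl and cyclobutyl members would come next. It judged that the 3-methoxyphenyl and acetoxy members would sit in the middle. The forecaster reasoned that aryl rings bearing acceptors would act only weakly through the link between the rings. It expected that the barrier would climb from the 4-cyanophenyl member through the 3-nitrophenyl and pentafluorophenyl members to the 4-nitrophenyl member. The forecaster thought that groups directly on the pyridine ring would act more strongly, and it expected that the difluoromethyl member and then the formyl member would stand above all the others.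

The setting, unless another is named: electronic energy, ωB97M-V/def2-TZVP//B3LYP-D3(BJ)/def2-SVP, the gas phase, with a barrier measured from the minimum at the reactant end of the path.

Now the barriers: the blind forecast that the barriers would rise in the order the methoxy member, the ethyl member, the cyclobutyl member, the 3-methoxyphenyl member, the acetoxy member, the 4-cyanophenyl member, the 3-nitrophenyl member, the pentafluorophenyl member, the 4-nitrophenyl member, the difluoromethyl member and the formyl member stays open: the calculation does not settle it: in rising order of the barrier in electronic energy above the minimum at the reactant end of the path at ωB97M-V/def2-TZVP//B3LYP-D3(BJ)/def2-SVP in the gas phase: the methoxy member, 19.0 kcal/mol, and the ethyl member, 19.3 kcal/mol, and the 3-methoxyphenyl member, 19.4 kcal/mol, and the cyclobutyl member, 19.5 kcal/mol, and the difluoromethyl member, 19.5 kcal/mol, and the formyl member, 19.6 kcal/mol, and the 3-nitrophenyl member, 19.7 kcal/mol, and the 4-cyanophenyl member, 19.7 kcal/mol, and the acetoxy member, 19.7 kcal/mol, and the 4-nitrophenyl member, 19.8 kcal/mol, and the pentafluorophenyl member, 19.8 kcal/mol, about the same. The eleven members span a range of 0.8 kcal/mol between the lowest and the highest value of the barrier in electronic energy above the minimum at the reactant end of the path at ωB97M-V/def2-TZVP//B3LYP-D3(BJ)/def2-SVP in the gas phase in the series.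

What else moves from member to member? Take the reaction energy first. The acetoxy ring closure comes out with a reaction energy for the acetoxy member of -4.5 kcal/mol in electronic energy between the minima at the two ends of the path at ωB97M-V/def2-TZVP//B3LYP-D3(BJ)/def2-SVP in the gas phase. For the methoxy group the calculation has a reaction energy for the methoxy member of -5.9 kcal/mol in electronic energy between the minima at the two ends of the path at ωB97M-V/def2-TZVP//B3LYP-D3(BJ)/def2-SVP in the gas phase. The difluoromethyl case stands at a reaction energy for the difluoromethyl member of -6.2 kcal/mol in electronic energy between the minima at the two ends of the path at ωB97M-V/def2-TZVP//B3LYP-D3(BJ)/def2-SVP in the gas phase. Closing the formyl compound gives a reaction energy for the formyl member of -6.8 kcal/mol in electronic energy between the minima at the two ends of the path at ωB97M-V/def2-TZVP//B3LYP-D3(BJ)/def2-SVP in the gas phase.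

Then the new bond itself, and how far it has come at the top of the climb. By bond order is meant the Wiberg bond order in the IAO basis, by charge the IAO charge, at B3LYP-D3(BJ)/def2-SVP. The transition state is early in all eleven members. The optimised saddle points have N8-N5 measuring 1.99 Å at the transition state of the 4-nitrophenyl member, beside N8-N5 measuring 2.00 Å at the transition state of the formyl member and N8-N5 measuring 2.01 Å at the transition state of the methoxy member.

Last, the two atoms that join. The ring nitrogen carries a charge of -0.22 e on N8, set against a charge of -0.19 e on N8 at the transition state of the formyl member. The terminal azide nitrogen has a charge of -0.09 e on N5 at the transition state of the cyclobutyl member, set against a charge of -0.07 e on N5 at the transition state of the difluoromethyl member.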